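What sits on the reacting atoms? In `C/[N:3]=[N+:5](\C)[N-:2]C(=O)C(F)(F)F.C[C:1]([N+](=O)[O-])=[CH2:7]>>C[N:3]1[N:5](C)[N:2](C(=O)C(F)(F)F)[CH2:7][C@@:1]1(C)[N+](=O)[O-]`, N2 carries a trifluoroacetyl group, N3 and N5 each carry a methyl group, C1 carries a methyl group and a nitro group, and C7 is a methylene end bearing only hydrogens.

The step drawn here, read from left to right, is a 1,3-dipolar cycloaddition of an azimine to an alkene.

Partner A is `C/[N:3]=[N+:5](\C)[N-:2]C(=O)C(F)(F)F`, which bears N2, N3 and N5, and partner B is `[CH2:7]=[C:1](C)[N+](=O)[O-]`, which bears C1 and C7.

Which bonds change? Two bonds form, N3-C1 and N2-C7. The drawn double bonds N3-N5 and C1-C7 each drop to a single bond. The product is a five-membered ring holding three nitrogens in a row.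

What would one expect from these structures alone? The forecaster reasoned that N2 would be the most nucleophilic nitrogen of the dipole despite the pull of the trifluoroacetyl group. It reasoned that C7 would be the most electrophilic carbon of the alkene. The forecaster expected N2-C7 to be substantially formed at the transition state. It argued that N3-C1 should lag well behind because C1 would be a modest electrophile. The forecaster judged that the step should be reasonably facile. It reasoned that the asynchrony would keep the barrier from being lower.

How long are the two new bonds at the saddle point? The optimised structure has 2.37 Å for N3-C1 and 1.91 Å for N2-C7 at the transition state. The forecast of 2.45 Å for N3-C1 came out 0.08 Å too long, which counts as a hit. The forecast of 2.05 Å for N2-C7 came out 0.14 Å too long, which counts as a hit. The end of the path has N3-C1 at 1.41 Å at the product end of the path and N2-C7 at 1.47 Å.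

Bond orders come next: charges are IAO charges and bond orders are Wiberg bond orders in the IAO basis, at B3LYP-D3(BJ)/def2-SVP. How far has each new bond come? N3-C1 has made 20% of its change in bond order at the transition state, and N2-C7 has made 49% of its change in bond order. On the ordering of the two bonds, the blind forecast that N2-C7 would be further along than N3-C1 at the transition state holds: at the transition state, N3-C1 is less advanced than N2-C7. Along the reaction coordinate the calculation has the same sequence: along the path N2-C7 changes before N3-C1. The two drawn double bonds appear there as N3-N5 with a bond order of 1.47 at the transition state and C1-C7 with a bond order of 1.36.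

Where does the saddle point lie between the two ends? The saddle point is early, and the path has a single stage.

Which partner gives electrons? Partner A has given up 0.13 e of charge at the transition state, and partner B has taken up 0.13 e of charge at the transition state. The frontier orbitals sit beside this charge flow: the gap from the HOMO of partner A to the LUMO of partner B at B3LYP-D3(BJ)/def2-SVP, 4.7 eV, is smaller than the gap from the HOMO of partner B to the LUMO of partner A at B3LYP-D3(BJ)/def2-SVP, 5.3 eV.

What does it cost to bend each partner into shape? The energies need their convention: the level is ωB97M-V/def2-TZVP//B3LYP-D3(BJ)/def2-SVP in the gas phase and the energies are given in electronic energy, unless something else is named; a barrier is counted from the complex of the two partners. In the distorted pair, the electronic distortion energy of partner B at B3LYP-D3(BJ)/def2-SVP in the gas phase, 10.9 kcal/mol, is larger than that of partner A, 4.8 kcal/mol. Against this cost stands an electronic interaction energy of -21.3 kcal/mol between the two distorted partners at the transition state at B3LYP-D3(BJ)/def2-SVP in the gas phase.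

How high is the barrier? The calculation arrives at a 14.2 kcal/mol barrier in electronic energy above the complex of the two partners at ωB97M-V/def2-TZVP//B3LYP-D3(BJ)/def2-SVP in the gas phase. The blind forecast of 17.0 kcal/mol for the barrier in electronic energy above the complex of the two partners at ωB97M-V/def2-TZVP//B3LYP-D3(BJ)/def2-SVP in the gas phase came out 2.8 kcal/mol too high.

Where does the step end? The ring closes with a -30.4 kcal/mol reaction energy in electronic energy between the minima at the two ends of the path at ωB97M-V/def2-TZVP//B3LYP-D3(BJ)/def2-SVP in the gas phase.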